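`CC(=O)/[CH:6]=[N+:8](/C)[O-:1].C[C:2]#[C:4]CC#N>>CC(=O)[C@H:6]1[N:8](C)[O:1][C:4](CC#N)=[C:2]1C`

`CC(=O)/[CH:6]=[N+:8](/C)[O-:1].C[C:2]#[C:4]c1ccccn1>>CC(=O)[C@H:6]1[N:8](C)[O:1][C:4](c2ccccn2)=[C:2]1C`

One class holds both reactions shown: taken from left to right as drawn, either one is a 1,3-dipolar cycloaddition of a nitrone to an alkyne.

Both the cyanomethyl member and the 2-pyridyl member start from the same nitrone: C6 carries an acetyl group and one hydrogen, N8 carries a methyl group and the positive charge, and O1 carries the negative charge. The other molecule on the left-hand side is an alkyne, with a methyl group on C2 in both members. The right-hand side of each reaction is a single molecule with a five-membered ring that runs O1, N8, C6, C2, C4 and back to O1.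

Reading across the drawing, two bonds are new on the right-hand side: C6-C2 forms and O1-C4 forms. C6-N8 drops to a single bond, and C2-C4 drops to a double bond. The charges on N8 and O1 are gone.

The one group that changes is the group on C4. In the cyanomethyl member, a methylene carbon stands directly on C4 and carries the cyano group, which is one atom away from C4. In the 2-pyridyl member, a pyridine ring is joined to C4 through the ring carbon next to the ring nitrogen. In both members the group sits on an atom whose bonds change: on the left-hand side that atom is an alkyne carbon, and on the right-hand side it is the ring carbon bonded to O1.

Lower means more negative or less positive, and a lower member is named only where the two differ by more than 1.0 kcal/mol; right-hand side less left-hand side, taken between the separate, relaxed molecules of the two sides: that is either member's reaction energy; neither the kind of energy nor the level changes: each number is an electronic reaction energy at B3LYP-D3(BJ)/def2-SVP; the structures of reactants and products were optimised once, in the gas phase, and both media use them.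

For the reaction energy in the gas phase the calculation returns -47.7 kcal/mol for the cyanomethyl member and -49.3 kcal/mol for the 2-pyridyl member, so that the 2-pyridyl member lies 1.6 kcal/mol lower.

The cyanomethyl member has a reaction energy of -43.3 kcal/mol in a conductor-like polarizable continuum model of acetonitrile, the 2-pyridyl member one of -42.6 kcal/mol; with a difference of 0.7 kcal/mol no lower member is named.

The difference, the 2-pyridyl member's reaction energy less the cyanomethyl member's, is itself a reaction energy: that of a formal exchange, the 2-pyridyl member's reaction run forwards and the cyanomethyl member's run backwards.

The step from the gas phase to the conductor-like model of acetonitrile changes the reaction energy of the cyanomethyl member by +4.4 kcal/mol and that of the 2-pyridyl member by +6.7 kcal/mol; with its sign, the difference is -1.6 kcal/mol before and +0.7 kcal/mol after the change, 2.3 kcal/mol apart.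

Within the class (482 counted pairs from 461 reactions), a pair's difference changes by a median of 0.4 kcal/mol, against 5.3 kcal/mol for a reaction energy alone, both as sizes; in eight pairs out of ten the change is 0.9 kcal/mol or less; a lower member is named in the gas phase in 315 pairs; in the conductor-like model of acetonitrile that member stays lower in 285, gives way in none, and the call is too close in 30; the pairs counted for the class include this pair.

For a pair of the class that was not counted, the difference in the conductor-like model of acetonitrile can be put equal to the one in the gas phase, a rule that is off by 0.9 kcal/mol or less eight times out of ten; the ranking is kept in 285 of 315 ranked pairs; one reaction energy alone shifts by 5.3 kcal/mol in the median, at least double the 0.4 kcal/mol of a difference; the accuracy of the continuum model is not what these counts test.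

This pair: a change of 2.3 kcal/mol in the difference, outside the 0.9 kcal/mol that covers eight pairs in ten; the 2-pyridyl member lies lower in the gas phase, while in the conductor-like model of acetonitrile no lower member can be named.

How often such an estimate holds was counted on some computed cases of the class; for further cases it may hold less often.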